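In `[H]/N=C/[O:3][CH2:2][C:6]#[CH:5]>>[H]/N=C/[O:3][CH:5]=[C:6]=[CH2:2]`, the bond O3-C5 forms and the bond O3-C2 breaks. A carbon-oxygen bond forms, a carbon-oxygen bond breaks, a carbon-carbon single bond becomes a double bond and a carbon-carbon triple bond becomes a double bond: this step and the other members of its class, steps that start from one molecule, taken from two public data sets and computed anew, share this pattern of bonds. Membership goes by the changing bonds and by which of them share an atom, not by what else the molecule bears; the largest member has 8 non-hydrogen atoms.

The reactant, `[H]/N=C/[O:3][CH2:2][C:6]#[CH:5]`, is an open-chain molecule in which O3 joins the carbon of an imine unit to a propargylic chain. The imine nitrogen bears one hydrogen, and the imine carbon also bears one. On its other side O3 is bonded to C2, a methylene carbon with two hydrogens. C2 is joined by a single bond to C6, which carries no hydrogen and is triply bonded to C5, the alkyne terminus with its one hydrogen. O3 has to exchange C2, at one end of this carbon chain, for C5 at the other end. At the saddle point O3, C2, C6 and C5 form a ring of four atoms. The product, `[H]/N=C/[O:3][CH:5]=[C:6]=[CH2:2]`, is an allene. New in it are the bond O3-C5 and the two adjacent double bonds, C5-C6 and C6-C2, that share C6. C5 now bears O3 and one hydrogen, and C2 is a terminal methylene carbon with no oxygen on it.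

Electronic energies in the gas phase, barriers from the minimum at the reactant end of the path; both levels on geometries from B3LYP-D3(BJ)/def2-SVP. From B3LYP/def2-SVP to B3LYP-D3(BJ)/def2-SVP this step's barrier goes from 70.1 kcal/mol to 69.2 kcal/mol: by -0.9 kcal/mol. The class's own record, 34 steps computed alike: a median move of -0.8 kcal/mol, eight of ten from -1.4 kcal/mol to -0.5 kcal/mol: this step lies inside that span. An estimate for a next step of the class computed alike: its barrier at B3LYP/def2-SVP and the class's median on top, 0.6 kcal/mol either way, for the barrier at B3LYP-D3(BJ)/def2-SVP; eight of ten or more of the counted steps bear that out. This step's own barriers, 70.1 kcal/mol at B3LYP/def2-SVP and 69.2 kcal/mol at B3LYP-D3(BJ)/def2-SVP, differ by 0.9 kcal/mol; with the median added the sum reads 69.3 kcal/mol and misses by 0.1 kcal/mol: within the allowance. This step is one of the 34 steps counted.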